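`CC(C)(C)[N:8]=[N+:3]=[N-:1].C/[CH:9]=[CH:7]/C=O`

We change one group and leave everything else alone: the substituent on N8 of the azide is tert-butyl in `CC(C)(C)[N:8]=[N+:3]=[N-:1]` and trimethylsilyl in `C[Si](C)(C)[N:8]=[N+:3]=[N-:1]`. The atom bonded to N8 is a carbon in the one and a silicon in the other, and each of those atoms carries three methyl groups. The partner is `C/C=C/C=O` in both. With labels on the board, the two reactions are `CC(C)(C)[N:8]=[N+:3]=[N-:1].C/[CH:9]=[CH:7]/C=O>>CC(C)(C)[N:8]1[N:3]=[N:1][C@H:9](C)[C@H:7]1C=O` and `C[Si](C)(C)[N:8]=[N+:3]=[N-:1].C/[CH:9]=[CH:7]/C=O>>C[Si](C)(C)[N:8]1[N:3]=[N:1][C@@H:9](C)[C@@H:7]1C=O`.

Let us read the atoms. N8 is the end of the azide that carries the group, N3 is the central nitrogen with its formal plus charge, and N1 is the other end. C7 carries the aldehyde group and C9 carries the methyl group. N8-C7 forms, N1-C9 forms, and a ring of five atoms closes; N8-N3 and C7-C9 each drop to a single bond. The change sits directly on an atom that gains a bond.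

What does the swap on N8 do to the barrier? What length does N8-C7 have at each saddle point, and what do we find at N1-C9, at the other end of the azide? How far has each bond come, and where does each member end up?

Energies come in here. Barriers are counted from the separated molecules; unless something else is named they are given in electronic energy, in the gas phase, at ωB97M-V/def2-TZVP//B3LYP-D3(BJ)/def2-SVP. The tert-butyl member has a barrier for the tert-butyl member of 20.0 kcal/mol in electronic energy above the separated molecules at ωB97M-V/def2-TZVP//B3LYP-D3(BJ)/def2-SVP in the gas phase. The trimethylsilyl member comes to a barrier for the trimethylsilyl member of 21.0 kcal/mol in electronic energy above the separated molecules at ωB97M-V/def2-TZVP//B3LYP-D3(BJ)/def2-SVP in the gas phase. Side by side, the barrier in electronic energy above the separated molecules at ωB97M-V/def2-TZVP//B3LYP-D3(BJ)/def2-SVP in the gas phase of the tert-butyl member lies 1.1 kcal/mol below that of the trimethylsilyl member.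

Now the saddle points, and we begin at the atom that carries the group. The bond to look at is N8-C7. The optimised structure of the tert-butyl member has an N8-C7 distance of 2.13 Å at the transition state of the tert-butyl member. The trimethylsilyl member has an N8-C7 distance of 2.10 Å at the transition state of the trimethylsilyl member.

Then we walk to the other end of the azide, to N1-C9, and hold it against N8-C7 inside each member. N1-C9 at the transition state of the tert-butyl member, 2.00 Å, is shorter than N8-C7, 2.13 Å. N8-C7 at the transition state of the trimethylsilyl member, 2.10 Å, is longer than N1-C9, 1.99 Å.

How far have the bonds come, measured by their change in bond order? The bond orders are of Wiberg's kind, in the IAO basis, at B3LYP-D3(BJ)/def2-SVP. Across the pair, the two members are about the same in the N1-C9 distance, the share of its change in bond order that N8-C7 has made and the share of its change in bond order that N1-C9 has made, all at the transition state. And where on the path do these saddle points stand? The transition state is central in both members.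

Where does the step end? The ring is closed in both products, `C[C@H]1N=NN(C(C)(C)C)[C@@H]1C=O` and `C[C@@H]1N=NN([Si](C)(C)C)[C@H]1C=O`. Setting those ends beside each other, the reaction energy in electronic energy between the separate, relaxed molecules of the two sides at ωB97M-V/def2-TZVP//B3LYP-D3(BJ)/def2-SVP in the gas phase for the tert-butyl member, -26.8 kcal/mol, is lower than that for the trimethylsilyl member, -20.7 kcal/mol.

One look back at the barriers remains: the barrier in electronic energy above the separated molecules at B3LYP-D3(BJ)/def2-SVP in the gas phase for the trimethylsilyl member, 14.1 kcal/mol, and that for the tert-butyl member, 13.1 kcal/mol, are about the same.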